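`[NH:8]([C:2]([CH2:5][CH2:3]C)=[O:4])[c:7]1c(=O)n(c2c([c:1]1OS(c1ccc(C)cc1)(=O)=O)cccc2)C`

We begin with the rings: a benzene ring fused to a six-membered lactam ring whose nitrogen carries a methyl group, and a second benzene ring, with its own methyl group, joined through a sulfonyl group and an oxygen to C1 of the lactam ring. On the board it reads `[NH:8]([C:2]([CH2:5][CH2:3]C)=[O:4])[c:7]1c(=O)n(c2c([c:1]1OS(c1ccc(C)cc1)(=O)=O)cccc2)C`. Beside C1, ring carbon C7 holds N8, and N8 holds H8 and the carbonyl carbon C2, which bears O4 and a propyl chain starting at C5. The motion is a turn about the bond from carbon to nitrogen in an N-aryl amide. We follow C2-N8 and watch O4 and H8 about it. The source of geometries and energies is OrbMol v2 (a neural network potential).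

The forecaster saw a note on the starting form, the drawing and the kind of step, and no number. It read the start as the less favoured cis-type amide, with the ring beside the propyl chain and the nitrogen-hydrogen and carbon-oxygen bond dipoles roughly parallel (a mistake about the dipoles, which partly oppose each other in that form), and it read the end as the usual trans-type secondary amide, placed below the start. It reasoned that the lactam carbonyl and the bulky sulfonate ester flanking C7 held the ring nearly perpendicular to the amide plane in both forms, which removed most conjugation between N8 and the ring. The amide resonance then stayed close to that of an ordinary alkyl amide, though the electron-poor ring drew away some nitrogen lone pair density. It counted the contact between the ring and the chain at C5 as added strain at the start, and it let the lean of H8 toward the lactam oxygen cancel between the two forms. It took the usual barrier of a secondary amide, trimmed it for the weakened resonance, and counted from the higher start. At the saddle point it pictured N8 going pyramidal and resonance lost, with C2-N8 stretching.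

Numbers mean gas-phase electronic energy, counted from the starting minimum. We find a climb of 9.5 kcal/mol to the saddle point. The barrier belongs to one starting conformer. For the barrier the guess was 15.0 kcal/mol, 5.5 kcal/mol too high. We also read off a return barrier of 12.6 kcal/mol. The end lies 3.1 kcal/mol below the start. For end minus start the forecast came to -3.0 kcal/mol, 0.1 kcal/mol too high.

Now we turn to the geometry. At the start H8 stands on the side of O4, and at the end C7 does. At the start the torsion O4-C2-N8-H8 is about -15°, at the saddle point 35°, at the end about 160°. The dihedral angle O4-C2-N8-C7 moves from about -170° at the start to -89° at the saddle and to about 0° at the end. At the start C2-N8 is 1.39 Å, at the saddle point 1.45 Å, at the end 1.38 Å. For the axis at the saddle point the forecast stood at 1.44 Å, 0.01 Å too short. At the start the total of the bond angles around N8 is 356°, at the saddle point about 335°, at the end 357°. The twist about N8-C7 (zero when flat) moves from about 60° through about 45° at the saddle to about 40°. In both forms the ring is less twisted than in the forecast, which had it nearly perpendicular. The torsion angle C3-C5-C2-O4 reads 30° at the saddle, against about 70° at the start and about 25° at the end. The group joined through C5-C2 turns as well. OrbMol v2 aims to copy ωB97M-V/def2-TZVPD. We end with a note on scope. Just one of the two paths over the top was followed.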